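Which groups sit on or next to the reacting atoms in `FC(F)[C:9]1=[CH:7][C@H:3]([SiH3:6])[CH:2]=[CH:4]1>>FC(F)[C:9]1=[CH:4][C@@H:2]([SiH3:6])[CH:3]=[CH:7]1`? On the left, C3 carries the silyl group and one hydrogen, and its ring neighbours are C2 and C7. The difluoromethyl group stands on C9, which is bonded to C7 and C4. C2, C4 and C7 each carry one hydrogen.

As drawn, from left to right, this step is a [1,5]-sigmatropic shift of a silyl group around a cyclopentadiene ring.

What must change to get there? The Si6-C3 bond breaks and the Si6-C2 bond forms. C3-C7 rises to a double bond and C4-C9 rises to a double bond. C2-C4 drops to a single bond, and so does C9-C7.

The drawing leaves two questions open: what does this cost, and where does it end? The forecaster reasoned that silicon should migrate easily, with low-lying empty orbitals that would let it bridge C2 and C3. It reasoned that the difluoromethyl group would draw a little electron density from the allylic fragment. The forecaster judged that this would make the bridge slightly less favourable and would nudge the barrier up. For the two ends, the forecaster argued that the ring constitution would stay unchanged. It concluded that reactant and product would be enantiomers of one compound, degenerate in electronic energy.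

Before any height can be quoted, its terms have to be fixed. What follows is electronic energy at ωB97M-V/def2-TZVP on geometries from B3LYP-D3(BJ)/def2-SVP in the gas phase wherever nothing else is named, with each barrier counted from the reactant at its lowest located minimum.

So how high is the saddle point? The calculation arrives at a barrier in electronic energy above the reactant at its lowest located minimum at ωB97M-V/def2-TZVP//B3LYP-D3(BJ)/def2-SVP in the gas phase that comes to 12.5 kcal/mol. On this height, the blind forecast of 13.0 kcal/mol for the barrier in electronic energy above the reactant at its lowest located minimum at ωB97M-V/def2-TZVP//B3LYP-D3(BJ)/def2-SVP in the gas phase came out 0.5 kcal/mol too high, which counts as a hit.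

Is that figure tied to one level of theory? A sceptic keeps the geometries and changes the level: with the saddle point and the minima on both sides kept as optimised at B3LYP-D3(BJ)/def2-SVP, the barrier in electronic energy above the reactant at its lowest located minimum in the gas phase comes to 14.1 kcal/mol at B3LYP-D3(BJ)/def2-SVP, 14.3 kcal/mol at B3LYP-D3(BJ)/6-31G(d), 14.2 kcal/mol at ωB97X-D/6-311+G(d,p), 14.0 kcal/mol at ωB97X-D/def2-SVP and 12.5 kcal/mol at ωB97M-V/def2-TZVP. How far does each of the others stand from the level that made the geometries? One check: set against B3LYP-D3(BJ)/def2-SVP, B3LYP-D3(BJ)/6-31G(d)//B3LYP-D3(BJ)/def2-SVP moves the barrier, counted from the reactant at its lowest located minimum, by 0.3 kcal/mol, which counts as about the same, both in electronic energy in the gas phase. A second check: set against B3LYP-D3(BJ)/def2-SVP, ωB97X-D/6-311+G(d,p)//B3LYP-D3(BJ)/def2-SVP moves the barrier, counted from the reactant at its lowest located minimum, by 0.2 kcal/mol, which counts as about the same, both in electronic energy in the gas phase. And a third: set against B3LYP-D3(BJ)/def2-SVP, ωB97X-D/def2-SVP//B3LYP-D3(BJ)/def2-SVP moves the barrier, counted from the reactant at its lowest located minimum, by 0.1 kcal/mol, which counts as about the same, both in electronic energy in the gas phase.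

Where, finally, does the step lead? The path at its geometry's own level has a 0.0 kcal/mol reaction energy in electronic energy between the minima at the two ends of the path at B3LYP-D3(BJ)/def2-SVP in the gas phase. The step ends with a -0.4 kcal/mol reaction energy in electronic energy between the minima at the two ends of the path at ωB97M-V/def2-TZVP//B3LYP-D3(BJ)/def2-SVP in the gas phase. The calculation also holds a 0.0 kcal/mol reaction energy in electronic energy between the separate, relaxed molecules of the two sides at ωB97M-V/def2-TZVP//B3LYP-D3(BJ)/def2-SVP in the gas phase. The blind forecast of 0.0 kcal/mol for the reaction energy in electronic energy between the separate, relaxed molecules of the two sides at ωB97M-V/def2-TZVP//B3LYP-D3(BJ)/def2-SVP in the gas phase came out exactly right, which counts as a hit.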